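Right, the structures. I write the step down and read it atom by atom: `C[C:3](C)=[S+:9][O-:4].CC(=O)c1ccc([C:2]#[CH:1])cc1>>CC(=O)c1ccc([C:2]2=[CH:1][C:3](C)(C)[S:9][O:4]2)cc1`.

As drawn, from left to right, this step is a 1,3-dipolar cycloaddition of a sulfine (a thiocarbonyl oxide) to an alkyne.

I take the left partner. C3 carries two methyl groups and a double bond to S9. S9 carries O4. As drawn, S9 has the formal plus charge and O4 the formal minus charge. I take the right partner. C1 is the alkyne carbon with the hydrogen on it. C2 is the other alkyne carbon, and it is attached to a benzene ring. That ring has an acetyl group on its opposite side.

Now the right-hand side of the arrow. I walk round the new ring: C2 to C1, C1 to C3, C3 to S9, S9 to O4, O4 back to C2. Five atoms, so a five-membered ring. The two methyl groups stay on C3. The hydrogen stays on C1. The aryl group stays on C2. Two bonds form: C3-C1 and O4-C2. Nothing breaks. C3-S9 drops to a single bond. C1-C2 goes from triple to double as drawn. The formal charges are gone.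

I have my list. Now my open questions. Where on the path does the transition state lie? How high is it? Do the two new bonds change together or one after the other?

I need my conventions fixed. Unless something else is named, an energy here is an electronic energy at B3LYP-D3(BJ)/def2-SVP in the gas phase, and a barrier is counted from the complex of the two partners. The bond orders are of Wiberg's kind, in the IAO basis.

I go to the top of the climb and look at the two new contacts, C3-C1 and O4-C2. The transition state lies at 28% of the stretch of the path in which the bonds change. 28% into the stretch of the path in which the bonds change, the electronic energy at B3LYP-D3(BJ)/def2-SVP in the gas phase stands at 20.9 kcal/mol above the complex of the two partners; C3-C1 is 2.05 Å long (bond order 0.43), O4-C2 is 2.51 Å long (0.17). I note where that places it. Judged by how far the bond changes have come, the transition state is early. Which of the two new bonds has come further here? C3-C1 is further along than O4-C2 at the transition state.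

Do the two new bonds change together or one after the other? C3-C1 reaches half of its change at 32% of the stretch of the path in which the bonds change, and O4-C2 reaches half of its change at 67% of that stretch. Along the path O4-C2 lags behind C3-C1.

Now the height. The climb to this saddle point comes out as a 20.9 kcal/mol barrier in electronic energy above the complex of the two partners at B3LYP-D3(BJ)/def2-SVP in the gas phase. Beside it I set a 28.6 kcal/mol barrier in electronic energy above the complex of the two partners at ωB97M-V/def2-TZVP//B3LYP-D3(BJ)/def2-SVP in the gas phase.

Past the saddle point I keep my eye on the same two distances. 77% into the stretch of the path in which the bonds change, the electronic energy at B3LYP-D3(BJ)/def2-SVP in the gas phase stands at 7.2 kcal/mol below the complex of the two partners; C3-C1 is 1.56 Å long (bond order 0.94), O4-C2 is 1.86 Å long (0.68). At 77% of that stretch the path is not yet at its end: the energy there lies 44.3 kcal/mol above the minimum at the product end of the path. The calculation gives a reaction energy in electronic energy between the minima at the two ends of the path at B3LYP-D3(BJ)/def2-SVP in the gas phase that comes to -51.5 kcal/mol. A basis as small as def2-SVP describes oxidised sulfur poorly. With the geometries unchanged, a better level, ωB97M-V/def2-TZVP, gives this step a reaction energy of -43.4 kcal/mol.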